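`C[C@@:7]1(c2ccncc2)[CH2:4][CH:3]=[N:5]1>>C/[C:7](c1ccncc1)=[N:5]\[CH:3]=[CH2:4]`

`CC(=O)O[C@:7]1(C)[CH2:4][CH:3]=[N:5]1>>CC(=O)O/[C:7](C)=[N:5]/[CH:3]=[CH2:4]`

The two reactions drawn here belong to one class: read from left to right, each is a four-electron ring opening of a 1-azetine.

One group is swapped between the two structures: the 4-pyridyl member carries a 4-pyridyl group on C7, where the acetoxy member carries an acetoxy group. Each starting molecule is a ring of four atoms, three carbons and one nitrogen, with one carbon-nitrogen double bond in the ring. Going round by the labels, C7 is joined to C4, a methylene carbon. C4 is joined to C3, which carries one hydrogen and is double-bonded to N5, and N5 closes the ring back to C7. Besides its two ring bonds, C7 holds a methyl group and the group that varies. In both members one bond breaks, C4-C7, and the ring opens. C4-C3 rises to a double bond, N5-C7 rises to a double bond, and C3-N5 drops to a single bond. The changed group sits directly on C7, one end of the bond that breaks. The 4-pyridyl group is attached through a ring carbon, the acetoxy group through its oxygen. Each product is an open chain: a vinyl group on N5, and N5 double-bonded to C7, which still holds its methyl group and the group that varies.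

Both levels use one set of geometries, optimised at B3LYP-D3(BJ)/def2-SVP; for either member a barrier is the height above the reactant at its lowest located minimum; all barriers here are electronic energies in the gas phase; two barriers that lie 1.0 kcal/mol or less apart count as too close to call. At B3LYP-D3(BJ)/def2-SVP the calculation gives 31.6 kcal/mol for the 4-pyridyl member and 28.8 kcal/mol for the acetoxy member; the acetoxy member's is the lower by 2.8 kcal/mol. At B3LYP-D3(BJ)/def2-TZVP the barrier is 30.3 kcal/mol for the 4-pyridyl member and 28.5 kcal/mol for the acetoxy member; between the two lies a gap of 1.8 kcal/mol, the acetoxy member being the lower. Between B3LYP-D3(BJ)/def2-SVP and B3LYP-D3(BJ)/def2-TZVP the two barriers move by -1.3 kcal/mol (the 4-pyridyl member) and -0.3 kcal/mol (the acetoxy member); taken as the acetoxy member's barrier less the 4-pyridyl member's, the gap is -2.8 kcal/mol at B3LYP-D3(BJ)/def2-SVP and -1.8 kcal/mol at B3LYP-D3(BJ)/def2-TZVP, a move of 1.0 kcal/mol. Among 399 counted pairs that 336 reactions of the class form, a barrier's move has a median size of 1.3 kcal/mol, a gap's move one of 0.3 kcal/mol, and eight of ten gaps move by no more than 1.0 kcal/mol; counted over the 266 pairs whose gap is called at B3LYP-D3(BJ)/def2-SVP: the same order at B3LYP-D3(BJ)/def2-TZVP in 243, the other order in none, too close to call in 23; this pair is among those counted. If a further pair of this class is in question, the estimate of the gap at B3LYP-D3(BJ)/def2-TZVP is the gap at B3LYP-D3(BJ)/def2-SVP, to within 1.0 kcal/mol in eight cases of ten; a single barrier is another matter: its median move, 1.3 kcal/mol, is at least twice the gap's, 0.3 kcal/mol; none of these numbers says how accurate either level is. Worked on this pair: a move of 1.0 kcal/mol, within the allowance of 1.0 kcal/mol; the acetoxy member has the lower barrier at B3LYP-D3(BJ)/def2-SVP and at B3LYP-D3(BJ)/def2-TZVP alike: the order holds.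

How often such an estimate holds was counted on some computed cases of the class; for further cases it may hold less often.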